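`CC(C)[C:3](=[CH2:7])[CH2:4][B-:2](F)(F)[N+:9](C)=[CH2:6]>>CC(C)[C:3]([CH2:7][CH2:6][N:9](C)[B:2](F)F)=[CH2:4]` is the isopropyl member and `C[N+:9]([B-:2](F)(F)[CH2:4][C:3](c1cccc(C#N)c1)=[CH2:7])=[CH2:6]>>C[N:9]([B:2](F)F)[CH2:6][CH2:7][C:3](c1cccc(C#N)c1)=[CH2:4]` is the 3-cyanophenyl member. The pair shown is made of two reactions of a single class: each time, from left to right as drawn, a transfer of the allyl group from boron to the imine carbon within the adduct of an allylborane with an imine, over a ring of six, giving an aminoborane.

One change separates the two structures: the isopropyl member carries an isopropyl group on C3, and the 3-cyanophenyl member carries a 3-cyanophenyl group there. The rest of these notes on the drawing goes for both members. The left-hand side is one molecule with two formal charges. B2 is a boron with a formal negative charge, bonded to two fluorines, to C4 and to N9. N9 has a formal positive charge, a methyl group and a double bond to C6. C3 is doubly bonded to the methylene end C7 and singly bonded to C4.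

The right-hand side is also one molecule, and it has no formal charges. C7-C6 is the new bond, and C4-B2 is lost. C3-C4 rises to a double bond, C7-C3 drops to a single bond, and N9-C6 drops to a single bond. C4 is now the methylene end on C3, and C7 and C6 are the two methylene links of a chain from C3 to N9.

On each side, the changed group is bonded to C3 through the central carbon of the isopropyl group or through a ring carbon of the 3-cyanophenyl group. C3 is an atom whose bonds change, and C4 and C7 stand next to it. The cyano group sits meta to that ring carbon, further off.

A difference of 1.0 kcal/mol or less is too close to call; above that, the lower reaction energy is the more negative or less positive one; structures are not part of the comparison: reactants and products are those optimised at B3LYP-D3(BJ)/def2-SVP for both levels; gas phase and electronic energy are common to the four reaction energies; either member's reaction energy is a difference between the reactant and the product, each at its lowest located minimum: right-hand side less left-hand side.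

For the reaction energy at B3LYP/def2-SVP the calculation returns -24.5 kcal/mol for the isopropyl member and -23.4 kcal/mol for the 3-cyanophenyl member; the isopropyl member's reaction energy is the lower of the two, by 1.1 kcal/mol.

Taken at B3LYP-D3(BJ)/def2-SVP, the reaction energy is -24.0 kcal/mol in the isopropyl member's case and -24.0 kcal/mol in the 3-cyanophenyl member's: to the tenth the two values agree, too close to call.

The 3-cyanophenyl member's reaction energy less the isopropyl member's equals the energy of an exchange on paper, in which the 3-cyanophenyl member's reaction runs forwards and the isopropyl member's backwards.

From B3LYP/def2-SVP to B3LYP-D3(BJ)/def2-SVP, +0.5 kcal/mol is the shift of the isopropyl member's reaction energy and -0.6 kcal/mol that of the 3-cyanophenyl member's; the difference reads +1.1 kcal/mol at B3LYP/def2-SVP and 0.0 kcal/mol at B3LYP-D3(BJ)/def2-SVP and so changes by 1.1 kcal/mol.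

For 182 counted pairs from 134 reactions of the class, signs aside, the median is 0.6 kcal/mol for a reaction energy's shift and 0.6 kcal/mol for a difference's change, and 1.5 kcal/mol bounds the change in eight pairs out of ten; a lower member is named at B3LYP/def2-SVP in 123 pairs; at B3LYP-D3(BJ)/def2-SVP that member stays lower in 85, gives way in 3, and the call is too close in 35; this pair is one of the pairs counted for the class.

For a pair of the class that was not counted, take the difference at B3LYP-D3(BJ)/def2-SVP to be its value at B3LYP/def2-SVP: within 1.5 kcal/mol of that value eight times out of ten; the ranking is kept in 85 of 123 ranked pairs; single reaction energies are shifted no more than differences in this class: 0.6 kcal/mol against 0.6 kcal/mol in the median; whether either level is right in itself, these counts do not say.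

This pair: a change of 1.1 kcal/mol in the difference, within the 1.5 kcal/mol that covers eight pairs in ten; the ranking that can be given at B3LYP/def2-SVP, with the isopropyl member lower, is too close to call at B3LYP-D3(BJ)/def2-SVP.

How often such an estimate holds was counted on some computed cases of the class; for further cases it may hold less often.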